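Study note on one saddle point and the several numbers it carries. The reaction as drawn: `COc1ccccc1[C:7]#[N+:8][CH-:1][C:2](C#N)=[CH2:6]>>COc1ccccc1[C:7]1=[N:8][CH:1]=[C:2](C#N)[CH2:6]1`. C7 carries a benzene ring with a methoxy group on the ring carbon next to the point of attachment. C7 is joined to N8, which bears the formal positive charge. N8 is joined to C1, which holds one hydrogen and the formal negative charge. C2 carries a cyano group and is joined to the methylene end, C6. Now the bonds: C7-C6 is the one new bond, and it closes the ring. C1-C2 rises to a double bond, C2-C6 drops to a single bond, and C7-N8 is drawn triple on the left and double on the right. The product as drawn holds a five-membered ring and carries no formal charges.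

As drawn, from left to right, this step is a 1,5-electrocyclisation of a C-vinyl nitrile ylide.

Two things are open for me here. How high is the climb to the saddle point? And where does that number land as each term joins the energy? Convention for these notes: unless something else is named, an energy here is an electronic energy at ωB97M-V/def2-TZVP on geometries from B3LYP-D3(BJ)/def2-SVP in the gas phase and a barrier is counted from the reactant at its lowest located minimum.

The bare electronic energy is the place to start, and the step has a barrier that comes to 10.2 kcal/mol above the reactant at its lowest located minimum, in electronic energy at ωB97M-V/def2-TZVP//B3LYP-D3(BJ)/def2-SVP in the gas phase. With zero-point energy included, the calculation places the saddle point at a barrier that comes to 9.9 kcal/mol above the reactant at its lowest located minimum, in electronic energy with zero-point energy at ωB97M-V/def2-TZVP//B3LYP-D3(BJ)/def2-SVP in the gas phase. Enthalpy is the next kind along, with a barrier that comes to 9.4 kcal/mol above the reactant at its lowest located minimum, in enthalpy at ωB97M-V/def2-TZVP//B3LYP-D3(BJ)/def2-SVP in the gas phase. The harmonic treatment of free energy brings a barrier that comes to 10.8 kcal/mol above the reactant at its lowest located minimum, in free energy (harmonic, 1 atm) at ωB97M-V/def2-TZVP//B3LYP-D3(BJ)/def2-SVP in the gas phase. Handling the low modes after Grimme leaves the step with a barrier that comes to 10.4 kcal/mol above the reactant at its lowest located minimum, in free energy (low modes after Grimme, 1 atm) at ωB97M-V/def2-TZVP//B3LYP-D3(BJ)/def2-SVP in the gas phase.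

The last choice on my list is the standard state. The standard state of a free energy for a dissolved species is the reference concentration at which that species is taken to stand when the free energy is quoted. On that footing the harmonic route comes out as a barrier that comes to 10.8 kcal/mol above the reactant at its lowest located minimum, in free energy (harmonic, 1 M) at ωB97M-V/def2-TZVP//B3LYP-D3(BJ)/def2-SVP in the gas phase. The low-mode route comes out as a barrier that comes to 10.4 kcal/mol above the reactant at its lowest located minimum, in free energy (low modes after Grimme, 1 M) at ωB97M-V/def2-TZVP//B3LYP-D3(BJ)/def2-SVP in the gas phase.

Where does the step lead? The path shows a -45.7 kcal/mol reaction energy between the minima at the two ends of the path, in electronic energy at B3LYP-D3(BJ)/def2-SVP in the gas phase. The path also has a -52.3 kcal/mol reaction energy between the minima at the two ends of the path, in electronic energy at ωB97M-V/def2-TZVP//B3LYP-D3(BJ)/def2-SVP in the gas phase.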